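Of the bonds that have to be made and broken in `C[C@@:8]1(c2cc(F)cc(F)c2)[CH2:2][C:6](=O)[O:9]1>>C[C:8](c1cc(F)cc(F)c1)=[CH2:2].O=[C:6]=[O:9]`, C2-C6 and C8-O9 break, while C2-C8 and O9-C6, single bonds in the reactant, each rise to a double bond. As drawn, from left to right, this step is a loss of carbon dioxide from a beta-lactone ([2+2] cycloreversion to an alkene). The reactant `C[C@@:8]1(c2cc(F)cc(F)c2)[CH2:2][C:6](=O)[O:9]1` holds a four-membered ring made up of C8, C2, C6 and O9. C8 is a quaternary ring carbon and the one stereocentre of the molecule: it bears a methyl group, a phenyl ring with fluorine atoms at both meta positions, the ring oxygen O9 and the ring methylene carbon C2. C2 carries two hydrogens and links C8 to C6. C6 is the carbonyl carbon of the lactone, bonded to C2, to O9 and, by a double bond, to an oxygen outside the ring. O9 links C6 back to C8 and closes the ring. Going round the ring, C2-C6 and C8-O9 share no atom, and the same is true of C2-C8 and O9-C6. The methyl group, the aryl ring and its fluorine atoms stay attached to C8 throughout, and none of their bonds is on the list of changes. The ring is gone in the products, and one molecule has become two. The alkene `[CH2:2]=[C:8](C)c1cc(F)cc(F)c1` has its new double bond between C8, which now bears the methyl group and the aryl ring, and C2, now a terminal methylene carbon. In the carbon dioxide `O=[C:6]=[O:9]`, C6 now bears two oxygens, each by a double bond. Both barriers are electronic energies in the gas phase, counted from the reactant at its lowest located minimum, on geometries from B3LYP-D3(BJ)/def2-SVP. 32.5 kcal/mol at B3LYP-D3(BJ)/def2-SVP, 29.1 kcal/mol at B3LYP-D3(BJ)/def2-TZVP: this step's barrier moves by -3.4 kcal/mol between the two. The 166 steps of its class computed alike show -3.1 kcal/mol in the median for that change, eight of ten between -3.9 kcal/mol and -2.3 kcal/mol: this step lies inside that span. What to allow for on a next step of this class computed alike: 0.8 kcal/mol around the barrier at B3LYP-D3(BJ)/def2-SVP with the class's median added, as in eight of ten or more of these steps. For this step the sum is 29.4 kcal/mol and the barrier at B3LYP-D3(BJ)/def2-TZVP 29.1 kcal/mol: 0.3 kcal/mol apart, within the allowance. With the geometries unchanged, a better level, ωB97M-V/def2-TZVP, gives this step a barrier of 39.3 kcal/mol.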